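As a synthetic chemist I start with the frontier orbitals of the two molecules in `[CH:6]#[N+:3][O-:2].CC1(C)CC(C)(C)[C:8]1=[S:4]>>CC1(C)CC(C)(C)[C:8]12[O:2][N:3]=[CH:6][S:4]2`. Here partner A is `[CH:6]#[N+:3][O-:2]`, which bears O2, N3 and C6, and partner B is `CC1(C)CC(C)(C)[C:8]1=[S:4]`, which bears S4 and C8. In the calculation, partner A has the HOMO of partner A at -7.5 eV at B3LYP-D3(BJ)/def2-SVP and the LUMO of partner A at 0.3 eV at B3LYP-D3(BJ)/def2-SVP. Partner B brings the HOMO of partner B at -5.8 eV at B3LYP-D3(BJ)/def2-SVP and the LUMO of partner B at -1.9 eV at B3LYP-D3(BJ)/def2-SVP. Which partner gives electrons to which? Matching each filled orbital with the other molecule's empty one, the gap from the HOMO of partner B to the LUMO of partner A at B3LYP-D3(BJ)/def2-SVP, 6.1 eV, is larger than the gap from the HOMO of partner A to the LUMO of partner B at B3LYP-D3(BJ)/def2-SVP, 5.6 eV.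

Now the drawing itself. The step drawn here, read from left to right, is a 1,3-dipolar cycloaddition of a nitrile oxide to a thiocarbonyl group. Two bonds have to form, C6-S4 and O2-C8. S4-C8 drops to a single bond. C6-N3 is a triple bond in partner A and a double bond in the product. The new five-membered ring in the product shares one carbon with the four-membered carbon ring of partner B. Each ring neighbour of that shared carbon bears two methyl groups, while C6 bears one hydrogen. Do the two new bonds grow in step, or does one run ahead? Does anything sit between the two ends as an intermediate? How high is the climb, and where does the step end?

For the saddle point, the optimised structure has lengths of 2.34 Å for C6-S4 and 2.54 Å for O2-C8 at the transition state. The product ring has C6-S4 at 1.75 Å at the product end of the path and O2-C8 at 1.43 Å. By bond order is meant the Wiberg bond order in the IAO basis, by charge the IAO charge, at B3LYP-D3(BJ)/def2-SVP. The two forming bonds carry a bond order of 0.33 for C6-S4 at the transition state and a bond order of 0.19 for O2-C8. Counted as progress, C6-S4 has covered 30% of the way to its product bond order, and O2-C8 has covered 20% of the way to its product bond order. Along the path O2-C8 lags behind C6-S4. The bonds of the starting molecules carry a bond order of 2.16 for C6-N3 at the transition state, a bond order of 1.60 for S4-C8 and a bond order of 1.42 for N3-O2. Where does this place the saddle point between reactant and product? The transition state is early, and on average the two forming bonds stand at 25% of their change in bond order at the transition state. And the intermediate? The path runs in one stage.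

Now the energy. What follows is electronic energy at ωB97M-V/def2-TZVP on geometries from B3LYP-D3(BJ)/def2-SVP in the gas phase, with each barrier counted from the complex of the two partners, wherever nothing else is named. For the climb itself, the calculation gives a 14.2 kcal/mol barrier in electronic energy above the complex of the two partners at ωB97M-V/def2-TZVP//B3LYP-D3(BJ)/def2-SVP in the gas phase. What does it cost to bend each partner into shape? The electronic distortion energy of partner B at B3LYP-D3(BJ)/def2-SVP in the gas phase, 4.8 kcal/mol, is smaller than that of partner A, 14.1 kcal/mol. Against that cost stands an electronic interaction energy of -14.4 kcal/mol between the two distorted partners at the transition state at B3LYP-D3(BJ)/def2-SVP in the gas phase. Where does the step end? The step finishes with a -40.5 kcal/mol reaction energy in electronic energy between the minima at the two ends of the path at ωB97M-V/def2-TZVP//B3LYP-D3(BJ)/def2-SVP in the gas phase.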